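Note to self, reading the drawing: `CCC(=O)[C:4]([CH2:7][CH2:9][CH:1]=[CH2:8])=[CH2:5]>>CCC(=O)[C:4](=[CH2:7])[CH2:5][CH2:8][CH:1]=[CH2:9]`. Among the reacting atoms only C4 carries a substituent group, the ketone carbonyl, whose other side bears an ethyl group; C7, C9, C1, C5 and C8 carry hydrogens and their chain neighbours. The step drawn here, read from left to right, is a Cope rearrangement. The molecules on the two sides of this step are the same, though atoms have changed places: the step is degenerate. The reactant is an open-chain ketone with two carbon-carbon double bonds, one between C4 and the methylene end C5, the other between C1 and the methylene end C8. The methylene carbons C7 and C9 link C4 to C1. Across the step, C8-C5 forms and C9-C7 breaks. C1-C9 rises to a double bond while C8-C1 drops to a single bond. C7-C4 rises to a double bond while C4-C5 drops to a single bond. At the saddle point the reacting atoms form a ring of six atoms, a chair. New in the product: C4 bears the methylene end C7 beside the ketone carbonyl, C5 and C8 are a linked methylene pair, and C9 is the methylene end on C1. One level throughout, B3LYP-D3(BJ)/def2-SVP, gas phase, geometries and harmonic frequencies included; in this class one molecule passes through the saddle point; each barrier is taken from the reactant at its lowest located minimum. To the electronic barrier is added the change in zero-point energy, the energy that a molecule's vibrations keep even at absolute zero. With zero-point energy the barrier of this step reads 27.6 kcal/mol, in electronic energy 27.7 kcal/mol: they differ by the correction, -0.1 kcal/mol. 506 steps counted for the class: a median correction of -1.1 kcal/mol, four in five between -1.5 kcal/mol and -0.5 kcal/mol; this step's correction lies over that range. With 1.1 kcal/mol taken off, the electronic barrier met the barrier with zero-point energy within 0.6 kcal/mol in at least four of five counted steps; the same serves for a further step of the class. Checked on this step itself: 26.6 kcal/mol from the rule, 27.6 kcal/mol from the calculation, a distance of 1.0 kcal/mol, outside the margin.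

How often such an estimate holds was counted on some computed cases of the class; for further cases it may hold less often.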